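The bonds to be made and broken are read from the labels of the reaction as drawn, `N#CC[CH2:3][C:7][Cl:9]>>N#CC/[CH:3]=[CH:7]/[Cl:9]`: H3-C7 forms and H3-C3 breaks. The step drawn here, read from left to right, is a 1,2-shift of hydrogen in a singlet carbene. The reactant, `N#CC[CH2:3][C:7][Cl:9]`, is a neutral open chain of four carbon atoms, with a chlorine atom at one end and the nitrogen of a cyano group at the other. C7 is the carbene carbon. It carries two substituents, Cl9 and C3, and bears no hydrogen. C3 is a methylene carbon with four neighbours: H3, a second hydrogen, C7 and a further methylene carbon. That further methylene carbon carries the cyano group, which therefore stands one carbon away from C3. No bond in this methylene and cyano part of the chain changes as drawn. The two carbons between which H3 passes are directly bonded to each other, so no other atom lies between the old and the new position of this hydrogen. The second hydrogen on C3 stays where it is, and Cl9 stays on C7, with C7-Cl9 drawn as a single bond on both sides of the reaction. Neither side of the reaction is a ring, and neither carries a formal charge. The product, `N#CC/[CH:3]=[CH:7]/[Cl:9]`, is new in two bonds: H3-C7, and C3-C7, which rises to a double bond. C7 now bears the former H3 and Cl9, C3 bears one hydrogen and the cyanomethyl group, and as drawn Cl9 and the cyanomethyl group stand trans across the double bond. Barriers from the reactant at its lowest located minimum, in electronic energy, in the gas phase, on geometries optimised at B3LYP-D3(BJ)/def2-SVP. 11.9 kcal/mol at B3LYP/def2-SVP, 12.6 kcal/mol at B3LYP-D3(BJ)/def2-SVP: this step's barrier moves by +0.7 kcal/mol between the two. For that change the class's median is +0.3 kcal/mol over 117 steps computed alike; eight of ten lie between 0.0 kcal/mol and +1.3 kcal/mol; this step lies inside that span. The class's median move, +0.3 kcal/mol, is small: what counts on a next step of this class computed alike is the allowance: the barrier at B3LYP/def2-SVP with the median added came within 1.0 kcal/mol of the barrier at B3LYP-D3(BJ)/def2-SVP in eight of ten or more of these steps. For this step the sum is 12.2 kcal/mol and the barrier at B3LYP-D3(BJ)/def2-SVP 12.6 kcal/mol: 0.4 kcal/mol apart, within the allowance; without the median added the miss is 0.7 kcal/mol; this step is one of the 117 steps counted.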